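Take the step as drawn: `[CH:1]#[N+:3][CH2-:8].C[Si](C)(C)CC[C:9]#[CH:6]>>C[Si](C)(C)CC[C:9]1=[CH:6][CH2:8][N:3]=[CH:1]1`. The small partner carries almost nothing: C1 has one hydrogen, N3 stands between C1 and C8 with a formal plus charge, and C8 is a methylene end with a formal minus charge. The alkyne partner is terminal: C6 has one hydrogen, and C9 carries a chain in which two methylene groups lead to a trimethylsilyl group. Two new bonds form, C1-C9 and C8-C6. The product is a five-membered ring with one nitrogen, and the chain stays on it as a side group. As drawn, from left to right, this step is a 1,3-dipolar cycloaddition of a nitrile ylide to an alkyne.

The forecaster judged the chain to be saturated and weakly donating. It expected the alkyne to behave like a simple monoalkyl acetylene. The forecaster pictured the ylide as small and bent, so bringing it to the transition state should cost little distortion. It expected the cost of the barrier to go into bending the alkyne and pulling the ylide into the ring-closing arrangement. The forecaster expected a strongly negative reaction energy from an energy-rich dipole and a pi-rich alkyne.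

How high is the climb, then? The level is ωB97M-V/def2-TZVP//B3LYP-D3(BJ)/def2-SVP in the gas phase and the energies are given in electronic energy, unless something else is named; a barrier is counted from the separated molecules. The calculation finds a 9.5 kcal/mol barrier in electronic energy above the separated molecules at ωB97M-V/def2-TZVP//B3LYP-D3(BJ)/def2-SVP in the gas phase. The blind forecast of 9.0 kcal/mol for the barrier in electronic energy above the separated molecules at ωB97M-V/def2-TZVP//B3LYP-D3(BJ)/def2-SVP in the gas phase was 0.5 kcal/mol too low, which counts as a hit.

When I quote a barrier, I need to say which kind of energy I mean, because one saddle point carries several correct figures. Zero-point energy is the vibrational energy that a molecule keeps even at absolute zero, and bare electronic energy leaves it out. With that term in place, the step has a 10.5 kcal/mol barrier in electronic energy with zero-point energy above the separated molecules at ωB97M-V/def2-TZVP//B3LYP-D3(BJ)/def2-SVP in the gas phase. Enthalpy gives a 10.1 kcal/mol barrier in enthalpy above the separated molecules at ωB97M-V/def2-TZVP//B3LYP-D3(BJ)/def2-SVP in the gas phase. The harmonic treatment brings a 21.7 kcal/mol barrier in free energy (harmonic, 1 atm) above the separated molecules at ωB97M-V/def2-TZVP//B3LYP-D3(BJ)/def2-SVP in the gas phase. A different handling of the low modes gives a 22.4 kcal/mol barrier in free energy (low modes after Grimme, 1 atm) above the separated molecules at ωB97M-V/def2-TZVP//B3LYP-D3(BJ)/def2-SVP in the gas phase. Changing the standard state, with those low modes kept, gives a 20.5 kcal/mol barrier in free energy (low modes after Grimme, 1 M) above the separated molecules at ωB97M-V/def2-TZVP//B3LYP-D3(BJ)/def2-SVP in the gas phase. The harmonic counterpart on that standard state is a 19.8 kcal/mol barrier in free energy (harmonic, 1 M) above the separated molecules at ωB97M-V/def2-TZVP//B3LYP-D3(BJ)/def2-SVP in the gas phase.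

All of these count from the separated molecules. Yet the two partners can also settle against each other at the reactant end of the path, and that minimum is a starting point of its own. From there the step needs a 13.9 kcal/mol barrier in electronic energy above the complex of the two partners at ωB97M-V/def2-TZVP//B3LYP-D3(BJ)/def2-SVP in the gas phase. The free-energy counterpart is a 15.4 kcal/mol barrier in free energy (low modes after Grimme, 1 M) above the complex of the two partners at ωB97M-V/def2-TZVP//B3LYP-D3(BJ)/def2-SVP in the gas phase.

Where does the step lead? The path ends with a -90.5 kcal/mol reaction energy in electronic energy between the minima at the two ends of the path at ωB97M-V/def2-TZVP//B3LYP-D3(BJ)/def2-SVP in the gas phase. The same path also has a -86.7 kcal/mol reaction energy in electronic energy between the minima at the two ends of the path at B3LYP-D3(BJ)/def2-SVP in the gas phase. The two sides have a -94.1 kcal/mol reaction energy in electronic energy between the separate, relaxed molecules of the two sides at ωB97M-V/def2-TZVP//B3LYP-D3(BJ)/def2-SVP in the gas phase. The blind forecast of -65.0 kcal/mol for the reaction energy in electronic energy between the separate, relaxed molecules of the two sides at ωB97M-V/def2-TZVP//B3LYP-D3(BJ)/def2-SVP in the gas phase was 29.1 kcal/mol too high.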